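We stand at the board with what the forecaster had: the two structures, the bonds that change, the level and the medium. The forecaster had no number from the calculation, and we keep to that view while we retell its reasoning. We write up the reaction as drawn: `CO[N:8]=[CH2:3].C[O:9][CH2:1]C>>CO[N:8]([CH2:3][O:9]C)[CH2:1]C`. Partner A is `C[CH2:1][O:9]C`, which bears C1 and O9, and partner B is `[CH2:3]=[N:8]OC`, which bears C3 and N8.

Let us read the drawing slowly. C1 is the methylene carbon of the ethyl group, and it is bonded to O9, which also carries a methyl group. C3 is a terminal methylene carbon doubly bonded to N8, and N8 carries a methoxy group. In the product, C1-N8 and O9-C3 are new bonds, C1-O9 is lost, and C3-N8 drops to a single bond. Two bonds form and one breaks. The reacting atoms C1, O9, C3 and N8 make a ring of four atoms at the transition state.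

The forecaster reasoned that this would be a four-center exchange of a single bond across a double bond. The forecaster judged such a process to be electronically disfavored. The forecaster thought that the ether bond C1-O9 would be strong and unactivated. The forecaster expected no real help from either N8 or C3. The forecaster concluded that the climb would be a hard one. The product should lie moderately below the reactants, the forecaster argued. The forecaster reasoned that a hard climb and a moderate release of energy would place the transition state roughly midway. The partial bonds should all be stretched to comparable lengths. The forecaster expected C1-N8 to be the longer of the two forming bonds. The forecaster reasoned that C1-N8 would involve the migrating carbon and that O9-C3 would involve a smaller oxygen.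

Now we turn to the calculation, and we start with the height of the climb. Energies are given in electronic energy at ωB97M-V/def2-TZVP//B3LYP-D3(BJ)/def2-SVP in the gas phase, unless something else is named, and a barrier is counted from the separated molecules. The level used for the geometry has a 67.3 kcal/mol barrier in electronic energy above the separated molecules at B3LYP-D3(BJ)/def2-SVP in the gas phase. The figure we work with is a 73.8 kcal/mol barrier in electronic energy above the separated molecules at ωB97M-V/def2-TZVP//B3LYP-D3(BJ)/def2-SVP in the gas phase. The blind forecast of 58.0 kcal/mol for the barrier in electronic energy above the separated molecules at ωB97M-V/def2-TZVP//B3LYP-D3(BJ)/def2-SVP in the gas phase came out 15.8 kcal/mol too low.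

Then we ask what each partner pays for its transition-state shape: the electronic distortion energy of partner B at B3LYP-D3(BJ)/def2-SVP in the gas phase, 22.0 kcal/mol, is smaller than that of partner A, 55.7 kcal/mol. The calculation finds an electronic interaction energy of -10.5 kcal/mol between the two distorted partners at the transition state at B3LYP-D3(BJ)/def2-SVP in the gas phase.

Next we go to the saddle point itself, one bond at a time. For the new bond to nitrogen, the product end has C1-N8 measuring 1.46 Å at the product end of the path, and the optimised saddle point has C1-N8 measuring 2.40 Å at the transition state. The forecast of 2.08 Å for C1-N8 came out 0.32 Å too short. We move over to the new bond at oxygen, where the product end has O9-C3 measuring 1.41 Å at the product end of the path and the saddle point has O9-C3 measuring 1.53 Å at the transition state. The forecast of 1.95 Å for O9-C3 came out 0.42 Å too long. For the breaking bond we write down C1-O9 measuring 1.41 Å at the reactant end of the path, and beside it C1-O9 measuring 2.03 Å at the transition state.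

We leave the lengths and turn to the electrons. Bond orders are Wiberg bond orders in the IAO basis and charges are IAO charges, at B3LYP-D3(BJ)/def2-SVP. Charge moves between the molecules: partner A has given up 0.18 e of charge at the transition state, and partner B has taken up 0.18 e of charge at the transition state. At nitrogen we set N8 with a charge of -0.10 e at the reactant end of the path beside N8 with a charge of -0.33 e at the transition state. At the methylene carbon of partner B we set C3 with a charge of -0.13 e at the reactant end of the path beside C3 with a charge of 0.03 e at the transition state.

The drawn double bond carries a bond order of 1.24 for C3-N8. How far has each of the other three bonds come? C1-N8 has made 36% of its change in bond order, and O9-C3 has made 77% of its change in bond order. For the breaking bond, C1-O9 has made 61% of its change in bond order. On average the three forming and breaking bonds stand at 58% of their change in bond order, and the calculation gives a synchronicity of 0.81 at the transition state. Along the path the bonds change in one stage. The blind forecast that the transition state would be central holds: the saddle point is central.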